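`COC[C:8](=[CH2:9])[CH2:6][B-:7](F)(F)[N+:3](C)=[CH2:2]`

C9-C2 has to form and C6-B7 has to break, in the step as drawn: `COC[C:8](=[CH2:9])[CH2:6][B-:7](F)(F)[N+:3](C)=[CH2:2]>>COC[C:8]([CH2:9][CH2:2][N:3](C)[B:7](F)F)=[CH2:6]`. As drawn, from left to right, this step is a transfer of the allyl group from boron to the imine carbon within the adduct of an allylborane with an imine, over a ring of six, giving an aminoborane. Other changes in the drawing: C9-C8 drops to a single bond, C8-C6 rises to a double bond, and N3-C2 drops to a single bond. Substituents to keep in mind: C8 carries a methoxymethyl group, N3 a methyl group, B7 two fluorines. C9 and C2 are both methylene ends. Formal charges in the reactant are minus on B7 and plus on N3, and the product has neither.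

Open points for later me: does one of the two bonds change alone, or do both move in the same stretch of the path? Is there an intermediate? How much charge reaches C2? How high is the climb, and where does the step end?

Now the saddle point. The transition state has a ring of six reacting atoms, C2, N3, B7, C6, C8 and C9, in a boat. The optimised structure has lengths of 2.12 Å for C9-C2 and 1.89 Å for C6-B7 at the transition state. For scale, the ends of the path offer C6-B7 measuring 1.63 Å at the reactant end of the path, and C9-C2 measuring 1.54 Å at the product end of the path.

How far has each bond come? The bond orders are of Wiberg's kind, in the IAO basis and the charges are IAO charges, at B3LYP-D3(BJ)/def2-SVP. The calculation has a bond order of 0.44 for C9-C2 at the transition state, and a bond order of 0.54 for C6-B7. In terms of progress, C9-C2 has made 44% of its change in bond order, and C6-B7 has made 37% of its change in bond order. On average the two forming and breaking bonds stand at 41% of their change in bond order, with a synchronicity of 0.91 at the transition state. Along the path C9-C2 and C6-B7 change together, and the path runs in one stage.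

Where does this point lie between reactant and product? The transition state is central. The allyl part at this point shows a bond order of 1.32 for C8-C6 at the transition state, and a bond order of 1.44 for C9-C8. On the nitrogen side the structure has a bond order of 1.40 for N3-C2, and a bond order of 0.89 for B7-N3, the last one being a bond drawn single on both sides.

What about the charge on C2? The calculation has a charge of -0.05 e on C2 at the reactant end of the path, and a charge of -0.10 e on C2 at the transition state.

Now the energy. Energies are given in electronic energy with zero-point energy at ωB97X-D/def2-TZVP//B3LYP-D3(BJ)/def2-SVP in the gas phase and a barrier is counted from the reactant at its lowest located minimum, unless something else is named. Reaching the saddle point takes a 16.3 kcal/mol barrier above the reactant at its lowest located minimum, in electronic energy with zero-point energy at ωB97X-D/def2-TZVP//B3LYP-D3(BJ)/def2-SVP in the gas phase. The step ends with a -22.4 kcal/mol reaction energy between the reactant and the product, each at its lowest located minimum, in electronic energy with zero-point energy at ωB97X-D/def2-TZVP//B3LYP-D3(BJ)/def2-SVP in the gas phase.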